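`c1ccc(C[C@@H:2]([CH2:1][CH:7]=[CH2:8])[CH:3]=[CH2:6])cc1`

A: C2 carries a benzyl group, a vinyl group made of C3 and C6, and an allyl group made of C1, C7 and C8. The step as drawn is `c1ccc(C[C@@H:2]([CH2:1][CH:7]=[CH2:8])[CH:3]=[CH2:6])cc1>>c1ccc(C/[CH:2]=[CH:3]\[CH2:6][CH2:8][CH:7]=[CH2:1])cc1`. As drawn, from left to right, this step is a Cope rearrangement.

B: Which bonds change?

A: C8-C6 forms and C1-C2 breaks. C7-C1 rises to a double bond, and C2-C3 rises to a double bond. C8-C7 drops to a single bond, and C3-C6 drops to a single bond. The benzyl group stays on C2, and the new double bond to C3 is drawn cis. At the transition state the reacting atoms form a ring of six atoms, in a boat.

B: What would one look for from the structures alone?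

A: The forecaster reasoned from the parent system in a boat. It expected a barrier close to that parent's. It thought that the one substituent on C2 would lower the cost a little. The forecaster expected no intermediate and one continuous stage. It expected the two bond changes to run in step, since a single substituent should shift the balance only weakly. The forecaster judged that the transition state should lie midway between reactant and product.

B: Then along the path. Which atoms do you watch?

A: The pair in C8-C6 and the pair in C1-C2. Unless something else is named, an energy here is an electronic energy at B3LYP-D3(BJ)/def2-SVP in the gas phase and a barrier is counted from the minimum at the reactant end of the path. By bond order is meant the Wiberg bond order in the IAO basis, by charge the IAO charge. At these two bonds, then: 4% into the stretch of the path in which the bonds change, the electronic energy at B3LYP-D3(BJ)/def2-SVP in the gas phase stands at 20.3 kcal/mol above the minimum at the reactant end of the path; C8-C6 is 2.67 Å long (bond order 0.04), C1-C2 is 1.73 Å long (0.87).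

B: Where does the transition state lie?

A: The transition state is reached at 50% of the stretch of the path in which the bonds change. The blind forecast that the transition state would be central holds: early or late is judged here by the bond orders: on average the two forming and breaking bonds have come 50% of their way at the transition state (early under 40%, late over 60%), which makes it central; the place on the way, in per cent of the stretch, is a second measure.

B: Do the two bonds change together?

A: The blind forecast that the two bonds would change together along the path has the numbers leaning against it: they put C1-C2 ahead of C8-C6, though not by enough on every measure for a firm call. C1-C2 is half changed at 42% of the stretch of the path in which the bonds change, and C8-C6 is half changed at 58% of that stretch. At the transition state, C1-C2 is further along than C8-C6.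

B: How high is the transition state?

A: The calculation gives a barrier of 46.9 kcal/mol above the minimum at the reactant end of the path, in electronic energy at ωB97M-V/def2-TZVP//B3LYP-D3(BJ)/def2-SVP in the gas phase. Beside it stands a barrier of 39.2 kcal/mol above the minimum at the reactant end of the path, in electronic energy at B3LYP-D3(BJ)/def2-SVP in the gas phase. The blind forecast of 40.0 kcal/mol for the barrier in electronic energy above the minimum at the reactant end of the path at B3LYP-D3(BJ)/def2-SVP in the gas phase lies 0.8 kcal/mol over the calculated value and counts as a hit.

B: And the course of the bond changes along the path?

A: The blind forecast that the path would run in one stage holds: along the path the bonds change in one stage.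

B: What do C8-C6 and C1-C2 show towards the close of the stretch?

A: 97% into the stretch of the path in which the bonds change, the electronic energy at B3LYP-D3(BJ)/def2-SVP in the gas phase stands at 18.0 kcal/mol above the minimum at the reactant end of the path; C8-C6 is 1.70 Å long (bond order 0.90), C1-C2 is 2.66 Å long (0.03). At 97% of that stretch the path is not yet at its end: the energy there lies 19.4 kcal/mol above the minimum at the product end of the path. The step comes out with a reaction energy of -1.4 kcal/mol between the minima at the two ends of the path, in electronic energy at B3LYP-D3(BJ)/def2-SVP in the gas phase.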